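I start with what the forecaster could see. It had the drawn structures, the list of bonds that change, and the question. It had no number from any calculation.

The reactant is `CCCOC(C)=O`, written with labels as `C[CH2:4][CH2:3][O:6][C:7](C)=[O:1]`. The products are `[CH2:3]=[CH:4]C` and `C[C:7](=[O:6])[OH:1]`. I read the changes off the drawing. H4-O1 forms. H4-C4 breaks. C3-O6 breaks. C4-C3 rises to a double bond. C7-O6 rises to a double bond. C7-O1 drops to a single bond. The reacting atoms close a ring of six. That is all the drawing tells me.

Now the forecaster's reasoning. The forecaster pictured one cyclic elimination, with the carbonyl oxygen taking the hydrogen while the alkoxy oxygen leaves. It reasoned that two strong single bonds would have to stretch in the same transition state. It expected only partial repayment from the new bond to hydrogen and from the growing double bond. The forecaster thought that the substituents would give scant help to the carbon that the oxygen leaves. In the forecaster's view the methyl group on C7 would count for nothing electronically. It judged the case to be close to an unsubstituted reference, and it guessed the barrier from that.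

On geometry, the forecaster expected the carbon-oxygen bond to be clearly stretched. It expected the hydrogen to sit about midway between carbon and oxygen. It reasoned that bond breaking would be under way while the new double bond would be only partly there. The forecaster concluded that the transition state should lie in the middle of the coordinate.

Now I turn to the calculation.

Geometry comes next. I begin from the reactant, where the calculation gives an H4-C4 distance of 1.10 Å at the reactant end of the path and a C3-O6 distance of 1.44 Å. At the saddle point it gives lengths of 1.31 Å for H4-O1 and 1.32 Å for H4-C4 and 2.00 Å for C3-O6 at the transition state. The new bond to hydrogen ends with an H4-O1 distance of 0.98 Å at the product end of the path.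

What moves at the saddle point? The calculation finds a single imaginary frequency of 1351i cm-1. Within that mode, H4-O1 makes up 50% of the stretching of the three forming and breaking bonds in the imaginary mode, and H4-C4 makes up 49% of the stretching of the three forming and breaking bonds in the imaginary mode. For the third bond, C3-O6 makes up 1% of the stretching of the three forming and breaking bonds in the imaginary mode.

I want bond orders as well. A convention is needed: charges are IAO charges and bond orders are Wiberg bond orders in the IAO basis, at B3LYP-D3(BJ)/def2-SVP. The calculation then gives a bond order of 0.36 for H4-O1 at the transition state, a bond order of 0.46 for H4-C4 and a bond order of 0.37 for C3-O6. Averaged over the ring's three sigma changes, the three forming and breaking bonds have made 53% of their change in bond order on average. As for the shape of the path, the path has a single stage.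

Does charge build up anywhere? On the hydrogen the calculation gives a charge of 0.14 e on H4 at the reactant end of the path and then a charge of 0.28 e on H4 at the transition state. On the leaving oxygen it gives a charge of -0.35 e on O6 at the reactant end of the path and then a charge of -0.46 e on O6 at the transition state. On the carbon it leaves, the calculation gives a charge of -0.04 e on C3 at the reactant end of the path and then a charge of -0.05 e on C3 at the transition state.

Now the energy. One convention again: what follows is electronic energy at M06-2X/def2-TZVP on geometries from B3LYP-D3(BJ)/def2-SVP in the gas phase wherever nothing else is named, with each barrier counted from the reactant at its lowest located minimum. The calculation gives a barrier of 55.7 kcal/mol in electronic energy above the reactant at its lowest located minimum at M06-2X/def2-TZVP//B3LYP-D3(BJ)/def2-SVP in the gas phase. How does that number depend on the functional? By the calculation, on this one geometry the barrier in electronic energy above the reactant at its lowest located minimum in the gas phase comes to 49.2 kcal/mol at B3LYP-D3(BJ)/def2-SVP, 56.9 kcal/mol at M06-2X/def2-SVP, 51.1 kcal/mol at PBE0-D3(BJ)/def2-SVP, 54.1 kcal/mol at ωB97X-D/def2-SVP and 55.7 kcal/mol at M06-2X/def2-TZVP. And a surrounding medium? According to the calculation, going from the gas phase to a conductor-like polarizable continuum model of acetonitrile at B3LYP-D3(BJ)/def2-SVP, in electronic energy, moves the barrier by 0.2 kcal/mol, which counts as about the same. For the whole reaction the calculation gives a reaction energy of 17.6 kcal/mol in electronic energy between the separate, relaxed molecules of the two sides at M06-2X/def2-TZVP//B3LYP-D3(BJ)/def2-SVP in the gas phase.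

I go through the guesses one by one. On the hydrogen's new bond: the blind forecast of 1.30 Å for H4-O1 at the transition state came out 0.01 Å too short, which counts as a hit. On the leaving oxygen: the forecast of 1.90 Å for C3-O6 came out 0.10 Å too short, which counts as a hit. On where the saddle point lies: the blind forecast that the transition state would be central holds: this is a central transition state. On the height: the blind forecast of 45.0 kcal/mol for the barrier in electronic energy above the reactant at its lowest located minimum at M06-2X/def2-TZVP//B3LYP-D3(BJ)/def2-SVP in the gas phase came out 10.7 kcal/mol too low.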